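`CC/[CH:9]=[N+:1](/C)[O-:6].CS(=O)(=O)[C:2](C)=[CH2:5]`

At the reactant end of the path no new bond exists yet: C9 and C5 sit in separate molecules, O6 and C2 likewise. The reaction as drawn is `CC/[CH:9]=[N+:1](/C)[O-:6].CS(=O)(=O)[C:2](C)=[CH2:5]>>CC[C@H:9]1[N:1](C)[O:6][C@:2](C)(S(C)(=O)=O)[CH2:5]1`.

In the nitrone `CC/[CH:9]=[N+:1](/C)[O-:6]`, C9 carries an ethyl group and one hydrogen and is double-bonded to N1. N1 carries a methyl group and is drawn with a plus sign; it holds O6, which is drawn with a minus sign. In the alkene `CS(=O)(=O)[C:2](C)=[CH2:5]`, C5 is a methylene end, double-bonded to C2, and C2 carries a methyl group and the methylsulfonyl group. The step drawn here, read from left to right, is a 1,3-dipolar cycloaddition of a nitrone to an alkene.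

Bond orders are Wiberg bond orders in the IAO basis and charges are IAO charges.

Now read the right-hand side, `CC[C@H:9]1[N:1](C)[O:6][C@:2](C)(S(C)(=O)=O)[CH2:5]1`. Two bonds form, C9-C5 and O6-C2, and a five-membered ring closes. Going round it, N1 keeps its methyl group and stands between C9 and O6. O6 links N1 to C2, which holds the methyl group and the methylsulfonyl group. C5 is the ring's methylene, between C2 and C9, and C9 keeps the ethyl group. C9-N1 drops to a single bond, and C5-C2 drops to a single bond. N1-O6 is drawn as a single bond on both sides. The path followed here runs through the endo transition state, with the methylsulfonyl group as the reference group.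

Throughout, the level is B3LYP-D3(BJ)/def2-SVP in the gas phase, the energies are given in electronic energy and a barrier is counted from the complex of the two partners, unless something else is named. The atoms to watch are the two pairs C9 and C5, O6 and C2. What separates each pair near the start of the stretch? Once 4% of the stretch of the path in which the bonds change lies behind, the electronic energy at B3LYP-D3(BJ)/def2-SVP in the gas phase has come to 5.5 kcal/mol above the complex of the two partners; C9-C5 measures 2.67 Å (bond order 0.07), O6-C2 measures 2.58 Å (0.06).

The five ring atoms C9, N1, O6, C2 and C5 stay in view. Where on the way does the transition state lie? The transition state is reached at 48% of the stretch of the path in which the bonds change.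

How far have the bond changes come at that point? Judged by how far the bond changes have come at the transition state, 39% on average (under 40% early, over 60% late), the transition state is early; the per cent of the stretch says where it lies on the way, which is another measure.

How high is the transition state? The climb comes out as a barrier of 14.4 kcal/mol at B3LYP-D3(BJ)/def2-SVP in the gas phase, in electronic energy, above the complex of the two partners, beside a barrier of 18.1 kcal/mol at ωB97M-V/def2-TZVP//B3LYP-D3(BJ)/def2-SVP in the gas phase, in electronic energy, above the complex of the two partners. The path has a single stage.

Beyond the transition state, what do C9-C5 and O6-C2 measure? Once 77% of the stretch of the path in which the bonds change lies behind, the electronic energy at B3LYP-D3(BJ)/def2-SVP in the gas phase has come to 2.1 kcal/mol above the complex of the two partners; C9-C5 measures 1.67 Å (bond order 0.86), O6-C2 measures 1.90 Å (0.62). From the point at 77% of that stretch the energy has 23.8 kcal/mol yet to fall to the minimum at the product end of the path. The calculation gives a -21.7 kcal/mol reaction energy at B3LYP-D3(BJ)/def2-SVP in the gas phase, in electronic energy, between the minima at the two ends of the path.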